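`C[C:4](=[O:5])/[CH:7]=[C:1](/c1c(F)c(F)c(F)c(F)c1F)[CH3:8]`

The bonds we have to deal with on this board are H8-C8 and H8-O5, and the step that holds them is `C[C:4](=[O:5])/[CH:7]=[C:1](/c1c(F)c(F)c(F)c(F)c1F)[CH3:8]>>C/[C:4]([OH:5])=[CH:7]/[C:1](c1c(F)c(F)c(F)c(F)c1F)=[CH2:8]`. H8-C8 breaks and H8-O5 forms. C8 is the methyl carbon on C1, which also carries a benzene ring with five fluorine atoms, and O5 is the carbonyl oxygen on C4. C1 and C4 are joined through C7. Reading the two sides of the drawing, C1-C7 drops to a single bond and C8-C1 rises to a double bond. C4-O5 drops to a single bond and C7-C4 rises to a double bond. The step drawn here, read from left to right, is a [1,5] sigmatropic shift of hydrogen from a methyl group, cis to the carbonyl group, to the oxygen of an enone or enal, giving a dienol.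

What does it cost H8 to travel from C8 to O5? How high is that climb, and does it stay one number when we change the kind of energy we quote? What happens to it when we keep the structures and change the method, and when we surround them with a continuum?

We need one convention before we write anything down. The level is ωB97M-V/def2-TZVP//B3LYP-D3(BJ)/def2-SVP in the gas phase and the energies are given in electronic energy, unless something else is named; a barrier is counted from the reactant at its lowest located minimum. For the saddle point between our two structures, the calculation finds a barrier of 30.5 kcal/mol above the reactant at its lowest located minimum, in electronic energy at ωB97M-V/def2-TZVP//B3LYP-D3(BJ)/def2-SVP in the gas phase.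

Now we walk through the kinds of energy on that same saddle point. Zero-point energy comes onto the board with a barrier of 27.8 kcal/mol above the reactant at its lowest located minimum, in electronic energy with zero-point energy at ωB97M-V/def2-TZVP//B3LYP-D3(BJ)/def2-SVP in the gas phase. Enthalpy comes next, with a barrier of 27.1 kcal/mol above the reactant at its lowest located minimum, in enthalpy at ωB97M-V/def2-TZVP//B3LYP-D3(BJ)/def2-SVP in the gas phase. The free energy of activation is the Gibbs energy of the saddle point minus that of the reactant, at a given temperature and standard state. The harmonic treatment enters with a barrier of 28.6 kcal/mol above the reactant at its lowest located minimum, in free energy (harmonic, 1 atm) at ωB97M-V/def2-TZVP//B3LYP-D3(BJ)/def2-SVP in the gas phase. Changing the standard state leaves us with a barrier of 28.6 kcal/mol above the reactant at its lowest located minimum, in free energy (harmonic, 1 M) at ωB97M-V/def2-TZVP//B3LYP-D3(BJ)/def2-SVP in the gas phase. Low modes after Grimme bring us to a barrier of 28.5 kcal/mol above the reactant at its lowest located minimum, in free energy (low modes after Grimme, 1 atm) at ωB97M-V/def2-TZVP//B3LYP-D3(BJ)/def2-SVP in the gas phase. That treatment with the other standard state stands at a barrier of 28.5 kcal/mol above the reactant at its lowest located minimum, in free energy (low modes after Grimme, 1 M) at ωB97M-V/def2-TZVP//B3LYP-D3(BJ)/def2-SVP in the gas phase.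

Let us hold the geometries still and ask what other levels make of them. One set of structures, the saddle point and the minima on both sides as optimised at B3LYP-D3(BJ)/def2-SVP, gives a barrier in electronic energy above the reactant at its lowest located minimum in the gas phase of 27.2 kcal/mol at B3LYP-D3(BJ)/def2-SVP, 28.5 kcal/mol at B3LYP-D3(BJ)/def2-TZVP, 30.1 kcal/mol at M06-2X/def2-TZVP, 30.5 kcal/mol at ωB97X-D/def2-TZVP and 30.5 kcal/mol at ωB97M-V/def2-TZVP. What is each shift against the level that made the geometries? Keeping the functional, in electronic energy in the gas phase, the change from B3LYP-D3(BJ)/def2-SVP to B3LYP-D3(BJ)/def2-TZVP//B3LYP-D3(BJ)/def2-SVP raises the barrier, counted from the reactant at its lowest located minimum, by 1.3 kcal/mol. Changing the functional as well, in electronic energy in the gas phase, the change from B3LYP-D3(BJ)/def2-SVP to M06-2X/def2-TZVP//B3LYP-D3(BJ)/def2-SVP raises the barrier, counted from the reactant at its lowest located minimum, by 2.9 kcal/mol. And for the last of the three, in electronic energy in the gas phase, the change from B3LYP-D3(BJ)/def2-SVP to ωB97X-D/def2-TZVP//B3LYP-D3(BJ)/def2-SVP raises the barrier, counted from the reactant at its lowest located minimum, by 3.3 kcal/mol.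

What does a continuum do to the climb? Going from the gas phase to a conductor-like polarizable continuum model of acetonitrile at B3LYP-D3(BJ)/def2-SVP, in electronic energy, raises the barrier, counted from the reactant at its lowest located minimum, by 1.1 kcal/mol. Next, going from the gas phase to the SMD (solvation model based on density) continuum model of acetonitrile at B3LYP-D3(BJ)/def2-SVP, in electronic energy, moves the barrier, counted from the reactant at its lowest located minimum, by 1.0 kcal/mol, which counts as about the same. We turn to a second solvent. Going from the gas phase to a conductor-like polarizable continuum model of toluene at B3LYP-D3(BJ)/def2-SVP, in electronic energy, moves the barrier, counted from the reactant at its lowest located minimum, by 0.6 kcal/mol, which counts as about the same. Then, going from the gas phase to the SMD (solvation model based on density) continuum model of toluene at B3LYP-D3(BJ)/def2-SVP, in electronic energy, moves the barrier, counted from the reactant at its lowest located minimum, by 0.6 kcal/mol, which counts as about the same.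

Where does the step lead? The former H8 is now bonded to O5, in `C=C(/C=C(/C)O)c1c(F)c(F)c(F)c(F)c1F`. The step carries a 10.6 kcal/mol reaction energy between the minima at the two ends of the path, in electronic energy at B3LYP-D3(BJ)/def2-SVP in the gas phase. It has a 9.6 kcal/mol reaction energy between the minima at the two ends of the path, in electronic energy at ωB97M-V/def2-TZVP//B3LYP-D3(BJ)/def2-SVP in the gas phase.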